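How high is the barrier of this step, and what does that figure become in each kind of energy? In the acyl azide `COC[C@@H:4](C(C)C)[C:7](=O)[N:5]=[N+:1]=[N-:9]`, C4 carries a hydrogen, an isopropyl group and a methoxymethyl arm, and it is bonded to the carbonyl carbon C7. C7 also bears the oxygen and the azide chain, which runs from N5 through N1 to N9. The step as drawn is `COC[C@@H:4](C(C)C)[C:7](=O)[N:5]=[N+:1]=[N-:9]>>COC[C@@H:4](C(C)C)[N:5]=[C:7]=O.[N:1]#[N:9]`. As drawn, from left to right, this step is a Curtius rearrangement. C4-N5 forms, while C4-C7 and N5-N1 break. C7-N5 rises to a double bond, and N1 and N9 leave as dinitrogen.

From the structures one would expect C4 to shift from C7 to N5 with its bonding pair in one concerted motion. The forecaster reasoned that the nitrogen-nitrogen bond must stretch while the carbon-carbon bond breaks. The forecaster argued that the substituted carbon C4 would stabilise the developing electron deficiency in the transition state. That effect should lower the barrier relative to a simple primary alkyl acyl azide. The forecaster expected a strongly negative reaction energy because a dinitrogen triple bond forms and a weak nitrogen-nitrogen bond breaks. The isocyanate should also be a well-stabilised product.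

Energies are given in electronic energy at ωB97M-V/def2-TZVP//B3LYP-D3(BJ)/def2-SVP in the gas phase, unless something else is named, and a barrier is counted from the reactant at its lowest located minimum. The calculation finds a barrier of 27.8 kcal/mol in electronic energy above the reactant at its lowest located minimum at ωB97M-V/def2-TZVP//B3LYP-D3(BJ)/def2-SVP in the gas phase. The blind forecast of 27.0 kcal/mol for the barrier in electronic energy above the reactant at its lowest located minimum at ωB97M-V/def2-TZVP//B3LYP-D3(BJ)/def2-SVP in the gas phase came out 0.8 kcal/mol too low, which counts as a hit.

Zero-point energy is the next term, with a barrier of 24.9 kcal/mol in electronic energy with zero-point energy above the reactant at its lowest located minimum at ωB97M-V/def2-TZVP//B3LYP-D3(BJ)/def2-SVP in the gas phase. Enthalpy then brings a barrier of 25.3 kcal/mol in enthalpy above the reactant at its lowest located minimum at ωB97M-V/def2-TZVP//B3LYP-D3(BJ)/def2-SVP in the gas phase. The free energy of activation is the difference in Gibbs free energy between the saddle point and the reactant, the quantity that enters the rate of a step. In its harmonic form at the gas-phase standard pressure, the climb comes to a barrier of 24.2 kcal/mol in free energy (harmonic, 1 atm) above the reactant at its lowest located minimum at ωB97M-V/def2-TZVP//B3LYP-D3(BJ)/def2-SVP in the gas phase. Going from electronic energy to free energy (harmonic, 1 atm) at B3LYP-D3(BJ)/def2-SVP in the gas phase lowers the barrier, counted from the reactant at its lowest located minimum, by 3.6 kcal/mol. Changing the standard state gives a barrier of 24.2 kcal/mol in free energy (harmonic, 1 M) above the reactant at its lowest located minimum at ωB97M-V/def2-TZVP//B3LYP-D3(BJ)/def2-SVP in the gas phase. The treatment of the low modes gives a barrier of 24.4 kcal/mol in free energy (low modes after Grimme, 1 atm) above the reactant at its lowest located minimum at ωB97M-V/def2-TZVP//B3LYP-D3(BJ)/def2-SVP in the gas phase. With that treatment and the molar standard state, the figure is a barrier of 24.4 kcal/mol in free energy (low modes after Grimme, 1 M) above the reactant at its lowest located minimum at ωB97M-V/def2-TZVP//B3LYP-D3(BJ)/def2-SVP in the gas phase.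

The path ends with a reaction energy of -55.0 kcal/mol in electronic energy between the minima at the two ends of the path at ωB97M-V/def2-TZVP//B3LYP-D3(BJ)/def2-SVP in the gas phase. Beside it stands a reaction energy of -47.4 kcal/mol in electronic energy between the minima at the two ends of the path at B3LYP-D3(BJ)/def2-SVP in the gas phase. Then comes a reaction energy of -54.4 kcal/mol in electronic energy between the separate, relaxed molecules of the two sides at ωB97M-V/def2-TZVP//B3LYP-D3(BJ)/def2-SVP in the gas phase. The blind forecast of -45.0 kcal/mol for the reaction energy in electronic energy between the separate, relaxed molecules of the two sides at ωB97M-V/def2-TZVP//B3LYP-D3(BJ)/def2-SVP in the gas phase came out 9.4 kcal/mol too high.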